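`C[SiH:7](C)[CH2:1][C:5](c1c(F)c(F)c(F)c(F)c1F)=[O:2]`

Notes for later. C1 is a methylene carbon carrying the dimethylsilyl group, which is Si7 with two methyls and one hydrogen. C5, next to it, is the carbonyl carbon, double-bonded to O2 and bearing a pentafluorophenyl ring. The reaction as drawn: `C[SiH:7](C)[CH2:1][C:5](c1c(F)c(F)c(F)c(F)c1F)=[O:2]>>C[SiH:7](C)[O:2][C:5](c1c(F)c(F)c(F)c(F)c1F)=[CH2:1]`

As drawn, from left to right, this step is a 1,3-shift of a silyl group from carbon to oxygen.

On the right-hand side Si7 sits on O2, and C1 is a terminal methylene on C5, which keeps its pentafluorophenyl ring. Si7 keeps its two methyls and its hydrogen. Si7-O2 forms and Si7-C1 breaks. C1-C5 gains double-bond character and C5-O2 drops to a single bond.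

A forecaster with only the structures would reason as follows. The forecaster pictured Si7 bridging C1 and O2 in a cyclic arrangement with C5. It reasoned that both silicon bonds would develop through that same bridging geometry, so the path should run in one stage. The forecaster thought the pentafluorophenyl group would have a small net effect on the barrier. The forecaster reasoned that silicon would tolerate bridging well, so the barrier should stay below that of carbon analogues. The forecaster argued that silicon would accept a new donor before releasing the old bond, so Si7-O2 should change before Si7-C1. The forecaster assumed that the product would be more stable than the reactant, and that bridging would be reached before much cleavage of Si7-C1. The transition state should therefore lie early.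

Now the calculation itself, starting with its conventions. The level is B3LYP-D3(BJ)/def2-SVP in the gas phase and the energies are given in electronic energy, unless something else is named; a barrier is counted from the minimum at the reactant end of the path. The bond orders are of Wiberg's kind, in the IAO basis and the charges are IAO charges.

Look at Si7 and its distances to O2 and C1. 3% into the stretch of the path in which the bonds change, the electronic energy at B3LYP-D3(BJ)/def2-SVP in the gas phase stands at 17.7 kcal/mol above the minimum at the reactant end of the path; Si7-O2 is 2.42 Å long (bond order 0.09), Si7-C1 is 1.95 Å long (0.80).

Where does the transition state lie? The transition state lies at 55% of the stretch of the path in which the bonds change. The blind forecast that the transition state would be early does not hold: judged by how far the bond changes have come at the transition state, 54% on average (under 40% early, over 60% late), the transition state is central; the per cent of the stretch says where it lies on the way, which is another measure.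

How high does the path go? The calculation gives a barrier of 32.0 kcal/mol in electronic energy above the minimum at the reactant end of the path at ωB97M-V/def2-TZVP//B3LYP-D3(BJ)/def2-SVP in the gas phase. Beside it stands a barrier of 35.5 kcal/mol in electronic energy above the minimum at the reactant end of the path at B3LYP-D3(BJ)/def2-SVP in the gas phase. The blind forecast of 26.0 kcal/mol for the barrier in electronic energy above the minimum at the reactant end of the path at B3LYP-D3(BJ)/def2-SVP in the gas phase came out 9.5 kcal/mol too low.

Do Si7-O2 and Si7-C1 change one after the other? Si7-O2 is half changed at 52% of the stretch of the path in which the bonds change, and Si7-C1 is half changed at 53% of that stretch. Si7-C1 and Si7-O2 are about equally far along at the transition state. The blind forecast that Si7-O2 would change before Si7-C1 along the path stays open: the calculation does not settle it. On the shape of the path, the forecast that the path would run in one stage holds: along the path the bonds change in one stage.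

Now Si7 again, with O2 and C1 as the atoms to watch. 74% into the stretch of the path in which the bonds change, the electronic energy at B3LYP-D3(BJ)/def2-SVP in the gas phase stands at 30.3 kcal/mol above the minimum at the reactant end of the path; Si7-O2 is 1.87 Å long (bond order 0.57), Si7-C1 is 2.48 Å long (0.15).

The point at 74% of that stretch is not the path's end: its energy stands 39.0 kcal/mol above the minimum at the product end of the path. The full step comes out with a reaction energy of -8.7 kcal/mol in electronic energy between the minima at the two ends of the path at B3LYP-D3(BJ)/def2-SVP in the gas phase.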